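Which bonds have to be made and broken to get from the left side to the right side of `N#CC[C:5]#[N+:3][S-:9].C/[CH:8]=[N:6]/c1ccc(F)cc1>>C[C@H:8]1[S:9][N:3]=[C:5](CC#N)[N:6]1c1ccc(F)cc1`?

The step drawn here, read from left to right, is a 1,3-dipolar cycloaddition of a nitrile sulfide to an imine.

Two bonds form, C5-N6 and S9-C8, and each of them joins one molecule to the other. Nothing is cut outright. C5-N3, a triple bond on the left, drops to a double bond on the right, and N6-C8 drops to a single bond.

Now for the molecules themselves. The nitrile sulfide is a short open chain. At one end stands a cyano group, whose carbon is bonded to a methylene carbon, and that methylene carbon is bonded to C5. C5 is triply bonded to N3, and N3 is bonded to S9. As drawn, N3 carries a formal positive charge and S9 a formal negative charge. In the imine, C8 is doubly bonded to N6. C8 carries a methyl group and one hydrogen, and N6 carries a phenyl ring with a fluorine para to the nitrogen.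

The product is a single neutral molecule built on a five-membered ring, with no formal charges drawn. Going round the ring from C8, the atoms are S9, N3, C5 and N6, and N6 is bonded back to C8. C5 bears the cyanomethyl group. N6 has three single bonds, one of them to the fluorinated phenyl ring. C8 bears the methyl group and the hydrogen beside S9 and N6, and it is drawn as a stereocentre with a defined configuration.

One set of geometries, optimised at B3LYP-D3(BJ)/def2-SVP, serves both levels; all energies are electronic energies in the gas phase; a reaction energy is the difference between the separate, relaxed molecules of the two sides.

This step's reaction energy is -47.3 kcal/mol at B3LYP-D3(BJ)/def2-SVP and -43.2 kcal/mol at B3LYP-D3(BJ)/def2-TZVP: the reaction energy shifts by +4.1 kcal/mol.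

Within the class, over 69 counted steps, shifts run from +3.6 kcal/mol to +6.6 kcal/mol in eight cases of ten, with a median of +5.1 kcal/mol; among those counted, this step lies inside that span.

Given a further step of the class, the class's rule gives that step's reaction energy at B3LYP-D3(BJ)/def2-TZVP as the one at B3LYP-D3(BJ)/def2-SVP plus 5.1 kcal/mol; 1.5 kcal/mol is the margin, that span's farthest reach from its median; it is the shift's spread that the margin measures: how near either level comes to the true value is another matter.

Applied to this step, the rule turns -47.3 kcal/mol into -42.2 kcal/mol (plus 5.1 kcal/mol), against -43.2 kcal/mol at B3LYP-D3(BJ)/def2-TZVP, a gap of 1.0 kcal/mol, inside the margin. B3LYP-D3(BJ)/def2-TZVP puts this step's reaction energy too high: on the same geometries ωB97M-V/def2-TZVP gives -53.4 kcal/mol.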